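The bonds that have to be made in `[CH2:9]=[N+:6]=[N-:2].FC(F)(F)[C:4]#[N:8]>>FC(F)(F)[C:4]1=[N:8][N:2]=[N:6][CH2:9]1` are C9-C4 and N2-N8. As drawn, from left to right, this step is a 1,3-dipolar cycloaddition of a diazo compound to a nitrile. None of the bonds already present has to be broken as drawn. The diazo compound is diazomethane, `[CH2:9]=[N+:6]=[N-:2]`: a chain of three heavy atoms in which C9 bears two hydrogen atoms and is doubly bonded to N6, and N6 is doubly bonded to the terminal N2. The formal charges of this molecule stand on its two nitrogen atoms, plus on the central N6 and minus on the terminal N2, while C9 carries none. The nitrile is trifluoroacetonitrile, `FC(F)(F)[C:4]#[N:8]`: C4 is triply bonded to N8 and bears the trifluoromethyl group, and N8 bears nothing else. The reaction joins the two ends of the chain to the two atoms of the triple bond: C9, the carbon end of the diazo compound, is joined to the nitrile carbon C4, and N2, its nitrogen end, is joined to the nitrile nitrogen N8. C9-N6 drops to a single bond, and C4-N8 drops to a double bond. N6-N2 is drawn as a double bond on both sides of the arrow. What is new in `FC(F)(F)[C:4]1=[N:8][N:2]=[N:6][CH2:9]1` is a five-membered ring, running C4, N8, N2, N6, C9 and back to C4, which carries no formal charge: C9 bears two hydrogen atoms, C4 bears the trifluoromethyl group, and the three nitrogen atoms bear no substituent outside the ring. On geometries from B3LYP-D3(BJ)/def2-SVP throughout: electronic energies in the gas phase, with barriers from the separated molecules. +2.2 kcal/mol: by so much this step's barrier moves from B3LYP-D3(BJ)/def2-SVP, 7.3 kcal/mol, to B3LYP-D3(BJ)/def2-TZVP, 9.5 kcal/mol. Eight of ten of the 47 steps of its class computed alike show a move between +2.3 kcal/mol and +7.0 kcal/mol, with a median of +3.2 kcal/mol: this step lies under the lower end of that span. For a next step of this class computed alike: add the class's median to the barrier at B3LYP-D3(BJ)/def2-SVP and allow for 3.8 kcal/mol: in eight of ten or more of these steps the sum lay that near the barrier at B3LYP-D3(BJ)/def2-TZVP. This step's own sum, 10.5 kcal/mol, misses its barrier at B3LYP-D3(BJ)/def2-TZVP by 1.0 kcal/mol: within the allowance; the allowance is the longer of the span's two sides, so a step beyond the span's nearer end can still lie within the allowance; taken as it is, the barrier at B3LYP-D3(BJ)/def2-SVP misses that at B3LYP-D3(BJ)/def2-TZVP by 2.2 kcal/mol; this step is itself among the 47 steps counted.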